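`COC(=O)[C:9](=[CH2:8])[CH2:7][O:1][C:2]#[N:3]>>COC(=O)[C:9]([CH2:8][N:3]=[C:2]=[O:1])=[CH2:7]`

`C[Si](C)(C)[C:9](=[CH2:8])[CH2:7][O:1][C:2]#[N:3]>>C[Si](C)(C)[C:9]([CH2:8][N:3]=[C:2]=[O:1])=[CH2:7]`

Taken from left to right as drawn, the one reaction is a [3,3]-sigmatropic rearrangement of an allylic cyanate or thiocyanate to an isocyanate or isothiocyanate and so is the other.

Both reactions share the six labelled atoms C7, C8, C9, O1, C2 and N3, and the same bond changes among them. On the left-hand side of the methoxycarbonyl member and of the trimethylsilyl member alike stands an allylic cyanate: C7 carries O1, and O1 carries the cyano carbon C2, with N3 at its end. On each right-hand side stands the isocyanate, in which C8 carries N3, and C2 sits between N3 and O1. The right-hand side has the new bond N3-C8, and O1-C7 is gone. C2-O1 rises to a double bond. C7-C9 rises to a double bond. C9-C8 drops to a single bond. N3-C2 is triple on the left-hand side and double on the right-hand side. The one group changed between the members is the substituent on C9: methoxycarbonyl, bonded through its carbonyl carbon, in the methoxycarbonyl member, and trimethylsilyl, bonded through silicon, in the trimethylsilyl member. On both sides it stands on C9, an atom whose bonds to C7 and C8 change, and next to C7 and C8, the atoms that lose oxygen and gain nitrogen.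

Lower means more negative or less positive, and a lower member is named only where the two differ by more than 1.0 kcal/mol; the same structures, those optimised at B3LYP-D3(BJ)/def2-SVP, are used at both levels; only the level changes; the reaction energies stay electronic and in the gas phase; for both members the reaction energy is taken between the reactant and the product, each at its lowest located minimum, right-hand side less left-hand side.

The methoxycarbonyl member has a reaction energy of -31.2 kcal/mol at B3LYP/def2-SVP, the trimethylsilyl member one of -29.9 kcal/mol; the two differ by 1.3 kcal/mol, with the methoxycarbonyl member the lower.

The reaction energies at B3LYP-D3(BJ)/def2-SVP are -32.0 kcal/mol (the methoxycarbonyl member) and -30.0 kcal/mol (the trimethylsilyl member): the methoxycarbonyl member is lower in reaction energy by 2.0 kcal/mol.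

The trimethylsilyl member's reaction energy less the methoxycarbonyl member's equals the energy of an exchange on paper, in which the trimethylsilyl member's reaction runs forwards and the methoxycarbonyl member's backwards.

Putting B3LYP-D3(BJ)/def2-SVP in place of B3LYP/def2-SVP shifts the methoxycarbonyl member's reaction energy by -0.8 kcal/mol and the trimethylsilyl member's by -0.1 kcal/mol; the difference was +1.3 kcal/mol and becomes +2.0 kcal/mol: a change of 0.7 kcal/mol.

From 148 reactions of this class 206 pairs were formed and counted: the median shift of a reaction energy is 1.0 kcal/mol in size, the median change of a difference 0.7 kcal/mol; eight in ten differences change by 1.4 kcal/mol or less; for the 144 pairs that can be ranked at B3LYP/def2-SVP, the ranking at B3LYP-D3(BJ)/def2-SVP is the same in 125, reversed in none and too close to call in 19; this pair is part of that count.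

On a further pair from this class, the difference at B3LYP/def2-SVP serves as the estimate at B3LYP-D3(BJ)/def2-SVP, to within 1.4 kcal/mol eight times out of ten; the ranking is kept in 125 of 144 ranked pairs; for a single reaction energy the median shift is 1.0 kcal/mol, above the difference's 0.7 kcal/mol yet under two times that; agreement between the two settings is counted; the accuracy of either level is a separate matter.

For this pair the rule is off by 0.7 kcal/mol, a miss within the 1.4 kcal/mol that covers eight pairs in ten; and the methoxycarbonyl member keeps the lower reaction energy from B3LYP/def2-SVP to B3LYP-D3(BJ)/def2-SVP.

How often such an estimate holds was counted on some computed cases of the class; for further cases it may hold less often.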